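`C[CH:3]=[N+:5]=[N-:8].CC[C:1]#[C:2]C`

Both reactions start from the same molecule, `C[CH:3]=[N+:5]=[N-:8]`, and both add it to a carbon-carbon triple bond with a methyl group on C2. The ethyl member is drawn as `C[CH:3]=[N+:5]=[N-:8].CC[C:1]#[C:2]C>>CC[C:1]1=[C:2](C)[C@H:3](C)[N:5]=[N:8]1`, and the hydroxymethyl member as `C[CH:3]=[N+:5]=[N-:8].C[C:2]#[C:1]CO>>C[C@@H:3]1[N:5]=[N:8][C:1](CO)=[C:2]1C`. In each, two bonds form, C3-C2 and N8-C1. C3-N5 drops to a single bond, and C1-C2 drops from a triple to a double bond. The product in each case holds a ring of five atoms.

What differs is the group on C1: ethyl in `C[C:2]#[C:1]CC`, hydroxymethyl in `C[C:2]#[C:1]CO`. Both groups are attached to C1 through a methylene carbon, and that carbon carries a methyl group in one member and a hydroxyl group in the other. C1 is one end of the new bond N8-C1. The change sits on a reacting atom itself.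

What does this one exchange do to the barrier? The setting, unless another is named: electronic energy, ωB97M-V/def2-TZVP//B3LYP-D3(BJ)/def2-SVP, the gas phase, with a barrier measured from the separated molecules. For this pair, going from the ethyl member to the hydroxymethyl member lowers the barrier in electronic energy above the separated molecules at ωB97M-V/def2-TZVP//B3LYP-D3(BJ)/def2-SVP in the gas phase by 2.3 kcal/mol, from 17.5 kcal/mol to 15.2 kcal/mol.

What do the two transition states look like? In each member the reacting atoms form a ring of five atoms there. Charges are IAO charges and bond orders are Wiberg bond orders in the IAO basis, at B3LYP-D3(BJ)/def2-SVP. The question goes to N8-C1, the bond at the changed carbon, and then to C3-C2. How far have these two bonds come in each member, how evenly do they change, and what happens to the charges on the atoms that the group does not carry? The two members are about the same in the mean share of their change in bond order that the two forming bonds have made, the charge on C3, the charge on N8, the charge on C2 and the synchronicity, all at the transition state.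

Where on the path does each saddle point stand? The transition state is early in both members.

What charge sits on the carbon that bears the group? The calculation places C1 with a charge of -0.08 e at the transition state of the ethyl member, beside C1 with a charge of -0.10 e at the transition state of the hydroxymethyl member.

Where does each step end? The ethyl member arrives at `CCC1=C(C)[C@H](C)N=N1`, and the hydroxymethyl member arrives at `CC1=C(CO)N=N[C@H]1C`. Comparing the two ends, the reaction energy in electronic energy between the separate, relaxed molecules of the two sides at ωB97M-V/def2-TZVP//B3LYP-D3(BJ)/def2-SVP in the gas phase for the hydroxymethyl member, -59.7 kcal/mol, is lower than that for the ethyl member, -58.4 kcal/mol.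

One more question remains: how do the two barriers look with the method used to optimise the structures? The barrier in electronic energy above the separated molecules at B3LYP-D3(BJ)/def2-SVP in the gas phase for the ethyl member, 14.4 kcal/mol, is higher than that for the hydroxymethyl member, 11.3 kcal/mol.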